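Which groups sit on or next to the reacting atoms in `O=C(C(F)(F)F)[C:9]#[N+:4][S-:1].COC(=O)[C:2]#[C:6]C(F)(F)F>>COC(=O)[c:2]1[c:9](C(=O)C(F)(F)F)[n:4][s:1][c:6]1C(F)(F)F`? In `O=C(C(F)(F)F)[C:9]#[N+:4][S-:1]`, C9 carries a trifluoroacetyl group, so a ketone carbonyl stands directly beside it. From C9 a triple bond runs to N4, and S1 closes the chain as its terminal atom. N4 bears the formal positive charge and S1 the formal negative one. In `COC(=O)[C:2]#[C:6]C(F)(F)F`, the triple bond C2-C6 carries a methyl ester group on C2 and a trifluoromethyl group on C6. None of the reacting atoms in either molecule bears a hydrogen.

The step drawn here, read from left to right, is a 1,3-dipolar cycloaddition of a nitrile sulfide to an alkyne.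

Which atoms of the one molecule meet which atoms of the other? The two ends of the nitrile sulfide, C9 and S1, each take one alkyne carbon. C9-C2 forms between the carbon with the trifluoroacetyl group and the carbon with the ester group. S1-C6 forms between the terminal sulfur and the carbon with the trifluoromethyl group. Two bonds form in this step, and none breaks.

What becomes of the two triple bonds? C9-N4 and C2-C6 are both triple in the reactants. In the product, written with alternating bonds, each is a double bond of the new ring. The formal charges on N4 and S1 are gone.

What is new in the product, `COC(=O)[c:2]1[c:9](C(=O)C(F)(F)F)[n:4][s:1][c:6]1C(F)(F)F`? It has a neutral ring of five atoms, running C2, C9, N4, S1, C6 and back to C2. All three carbon substituents stay on their atoms, outside the ring, and every atom of both reactants is kept.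

On geometries from B3LYP-D3(BJ)/def2-SVP throughout: electronic energies in the gas phase, with barriers from the complex of the two partners. Counted from the separated molecules this step's barrier at B3LYP-D3(BJ)/def2-SVP is 0.0 kcal/mol: the two first bind to a complex 10.0 kcal/mol below them, and it is from that complex that the climb to the saddle point starts; so the barriers here count from it. One caution: in a basis of this size each partner borrows the other's basis functions once the two are close, which lowers the complex and the transition state by a few kcal/mol against the separated molecules (basis-set superposition).

At B3LYP-D3(BJ)/def2-SVP this step's barrier is 10.0 kcal/mol, at ωB97M-V/def2-TZVP 9.5 kcal/mol: a move by -0.5 kcal/mol. The 363 steps of its class computed alike show +2.1 kcal/mol in the median for that change, eight of ten between +0.8 kcal/mol and +3.1 kcal/mol: this step lies under the lower end of that span. What to allow for on a next step of this class computed alike: 1.3 kcal/mol around the barrier at B3LYP-D3(BJ)/def2-SVP with the class's median added, as in eight of ten or more of these steps. For this step the sum did not come within the allowance: 12.1 kcal/mol, 2.6 kcal/mol from its barrier at ωB97M-V/def2-TZVP; taken as it is, the barrier at B3LYP-D3(BJ)/def2-SVP misses that at ωB97M-V/def2-TZVP by 0.5 kcal/mol; this step is itself among the 363 steps counted.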